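The bonds to be made and broken in `C1COC(/[CH:4]=[CH:8]/[CH2:1][B:2]2OCCO2)O1>>C1COC([C@@H:4]([CH:8]=[CH2:1])[B:2]2OCCO2)O1` are two: B2-C4 forms and B2-C1 breaks. The step drawn here, read from left to right, is a 1,3-borotropic shift of an allylboron compound. The reactant, `[CH:8](=[CH:4]\C1OCCO1)/[CH2:1][B:2]1OCCO1`, is one neutral molecule, and the step has no partner: nothing enters and nothing leaves. The reacting carbon atoms form the chain C4, C8, C1. C4 and C8 each bear one hydrogen and are joined by a double bond, with the acetal carbon on C4 and C1 on C8 drawn trans across it. C1 is a methylene carbon, bonded to C8 and to boron. B2 carries three bonds: one to C1 and two to oxygen atoms, and these two oxygen atoms belong to a five-membered ring closed by a two-carbon bridge. The acetal carbon on C4 belongs to a second five-membered ring, which also holds two oxygen atoms and a two-carbon bridge. Neither ring has a bond that changes in this step. In the same step, C1-C8 rises to a double bond and C8-C4 drops to a single bond. What is new in the product, `[CH2:1]=[CH:8][C@@H:4]([B:2]1OCCO1)C1OCCO1`, is the B2-C4 bond and the terminal double bond. C4 now bears hydrogen, the acetal carbon, boron and C8, and it is drawn as a stereocentre of defined configuration, while C1 is the terminal methylene end of a vinyl group. Electronic energies in the gas phase, barriers from the reactant at its lowest located minimum; both levels on geometries from B3LYP-D3(BJ)/def2-SVP. From B3LYP-D3(BJ)/def2-SVP to B3LYP-D3(BJ)/def2-TZVP this step's barrier goes from 38.6 kcal/mol to 42.9 kcal/mol: by +4.3 kcal/mol. Over 87 steps of the class, computed alike, that change has a median of +2.2 kcal/mol; its middle eight tenths run from +1.6 kcal/mol to +2.8 kcal/mol: this step lies over the upper end of that span. Add the class's median to a barrier at B3LYP-D3(BJ)/def2-SVP: in eight of ten or more of these steps the sum lay within 0.6 kcal/mol of the barrier at B3LYP-D3(BJ)/def2-TZVP; on a next step of the class allow for as much. For this step the sum did not come within the allowance: 40.8 kcal/mol, 2.1 kcal/mol from its barrier at B3LYP-D3(BJ)/def2-TZVP; taken as it is, the barrier at B3LYP-D3(BJ)/def2-SVP misses that at B3LYP-D3(BJ)/def2-TZVP by 4.3 kcal/mol; this step is one of the 87 steps counted.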